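The forecaster could see the drawn structures, the bonds that change, the level and the medium, and it could see no number from the calculation. The step on the page is `COC(OC)c1ccc(-[c:9]2[n:1][s:2][c:6](=O)[o:7]2)s1>>COC(OC)c1ccc([C:9]#[N+:1][S-:2])s1.O=[C:6]=[O:7]`. The step drawn here, read from left to right, is a loss of carbon dioxide from a 1,3,4-oxathiazol-2-one to a nitrile sulfide. The ring has five atoms: C9, N1, S2, C6 and O7. C6 carries a carbonyl oxygen, and C9 carries a thiophene ring, which in turn bears a carbon with two methoxy groups. Two ring bonds must break, C9-O7 and S2-C6. C6 and O7 then leave with the carbonyl oxygen as carbon dioxide, while C9, N1 and S2 stay on the thiophene as the nitrile sulfide.

The forecaster reasoned that no bond forms in this step, so the two ring bonds would have to be paid for in full. Some repayment should come at the transition state from the pi systems growing in the two fragments. The forecaster judged the nitrile sulfide a high-energy species. The thiophene on C9 was thought to ease the climb through conjugation with the forming triple bond. The forecaster concluded that heating should get the molecule over the top.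

The two breaking bonds were expected to stretch unequally. The forecaster thought C9-O7 the stronger of the pair. The forecaster argued that S2-C6 was the weaker bond and that it started out long. Neither bond should be far past the midpoint at the top, and the carbon dioxide fragment should still be bent. The forecaster concluded that the transition state would sit in the middle of the path.

Now to the calculation, one ring bond at a time. Take C9-O7: the ring starts out with C9-O7 measuring 1.37 Å at the reactant end of the path, and then comes C9-O7 measuring 2.04 Å at the transition state. The forecast of 1.95 Å for C9-O7 is 0.09 Å shorter than the calculated value and counts as a hit. The sulfur side of the ring has S2-C6 measuring 1.79 Å at the reactant end of the path, and then S2-C6 measuring 2.19 Å at the transition state. The forecast of 2.20 Å for S2-C6 is 0.01 Å longer than the calculated value and counts as a hit. The path has a single stage, with a single imaginary frequency of 419i cm-1. As for the motion across the top, of the stretching of the two breaking bonds in the imaginary mode, C9-O7 makes up 60%.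

Next comes the energy of the step. The level is ωB97M-V/def2-TZVP//B3LYP-D3(BJ)/def2-SVP in the gas phase and the energies are given in electronic energy, unless something else is named; a barrier is counted from the minimum at the reactant end of the path. The step comes with a reaction energy in electronic energy between the minima at the two ends of the path at ωB97M-V/def2-TZVP//B3LYP-D3(BJ)/def2-SVP in the gas phase that comes to 17.5 kcal/mol. The climb comes out as a barrier of 41.5 kcal/mol in electronic energy above the minimum at the reactant end of the path at ωB97M-V/def2-TZVP//B3LYP-D3(BJ)/def2-SVP in the gas phase. The blind forecast of 32.0 kcal/mol for the barrier in electronic energy above the minimum at the reactant end of the path at ωB97M-V/def2-TZVP//B3LYP-D3(BJ)/def2-SVP in the gas phase lies 9.5 kcal/mol under the calculated value.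

How far have the bonds come at the top? The charges are IAO charges and the bond orders are of Wiberg's kind, in the IAO basis, at B3LYP-D3(BJ)/def2-SVP. The bond order of C9-O7 at the transition state, 0.27, is smaller than that of S2-C6, 0.53. Meanwhile the bonds that stay within the two fragments carry a C9-N1 bond order of 2.19 at the transition state and a C6-O7 bond order of 1.54. The ring atoms that lose a partner tell their part through their charges. The ring shows S2 with a charge of 0.35 e at the reactant end of the path and C6 with a charge of 0.37 e. Next come S2 with a charge of 0.11 e at the transition state and C6 with a charge of 0.51 e. Back to the two ring bonds: C9-O7 stands at 74% of its change in bond order, and S2-C6 stands at 49% of its change in bond order. At the transition state, C9-O7 is further along than S2-C6. The two breaking bonds have made 62% of their change in bond order on average at the transition state. Where, then, does the top sit along the path? The blind forecast that the transition state would be central does not hold: the transition state is late.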